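As drawn, the two reactants are `[CH2:8]=[N:3]N` and `[CH3:2][NH:4]N(C)C`. In the first, the methylene carbon C8 is doubly bonded to N3, and N3 bears an amino group. In the second, N4 carries one hydrogen, the methyl carbon C2 and a dimethylamino group. The product, `[CH3:2][N:3](N)[CH2:8][NH:4]N(C)C`, is one molecule in which C8 sits between N4 and N3, and C2 is bonded to N3. Setting the drawings side by side, C8-N4 forms, C2-N3 forms and C2-N4 breaks, while C8-N3 drops to a single bond. The four reacting atoms form a ring of four at the transition state.

The forecaster reasoned that handing a saturated carbon from one nitrogen to another inside so small a ring would be costly. It reasoned that the methyl group could not keep good overlap with both nitrogens at once, and that the amino substituents on the two nitrogens would help only in part. The forecaster judged the driving force too weak to help, and it therefore expected a high barrier. The attack of N4 on C8 was expected to be the easy part, though the forecaster pictured the new bond as a long partial one at the saddle point. The bond from C2 to N4 was expected to be strongly stretched. The forecaster concluded that the breaking bond would have lost more of its bond order than the forming bond to C8 would have won, so that C2-N4 should be the further along of the two.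

The RGD1 data set gives the saddle point and the energies: electronic energies at B3LYP-D3/TZVP in the gas phase, each side as the set optimised it, each molecule on its own. Ours, on the set's geometries, are the bond orders (Wiberg, IAO basis) and the IAO charges, at B3LYP-D3(BJ)/def2-SVP. The set assigned the saddle point to this reaction with a trained classifier, and it reports no path followed from it at a DFT level.

The optimised saddle point has 1.51 Å for C8-N4 and 2.31 Å for C2-N3 and 2.08 Å for C2-N4 at the transition state. For the new bond to the methylene carbon, the forecast of 1.95 Å for C8-N4 was 0.44 Å too long. The forecast of 2.15 Å for C2-N4 was 0.07 Å too long, which counts as a hit. How far has each bond come? In terms of bond order, C8-N4 has made 89% of its change in bond order, and C2-N3 has made 44% of its change in bond order. The breaking bond is described by a bond order of 0.43 for C2-N4, and the former double bond by a bond order of 1.13 for C8-N3. Turning to the comparison of the breaking bond with the bond to C8: the forecast that C2-N4 would be further along than C8-N4 at the transition state does not hold: at the transition state, C2-N4 is less advanced than C8-N4; by the shares of their change, 89% for C8-N4 and 59% for C2-N4. As for the position of the whole structure, the saddle point is late, and on average the three forming and breaking bonds stand at 64% of their change in bond order at the transition state.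

The energies come next. The calculation gives a 71.9 kcal/mol barrier above the separate reactants. On this height, the blind forecast of 55.0 kcal/mol for the barrier was 16.9 kcal/mol too low. Between the two sides there is a -10.5 kcal/mol reaction energy. The way back faces an 82.4 kcal/mol reverse barrier above the product.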